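Notes to self on the hydrogen shift in `[NH2+:5]=[C-:1][CH2:7]O`. The bond to be made is C1-H7, a new bond to the carbon that carries the formal negative charge. The bond to be given up is C7-H7, which breaks at the carbon bearing the hydroxyl group. Written out with labels the step is `O[CH2:7][C-:1]=[NH2+:5]>>O/[CH:7]=[CH:1]\[NH2:5]`.

Reading the drawings: C7 and C1 are direct neighbours, so H7 only has to cross from one carbon to the adjacent one. In the reactant C1 is doubly bonded to N5, and N5 carries the formal positive charge. In the product `[NH2:5]/[CH:1]=[CH:7]\O` both formal charges are gone. N5-C1 drops to a single bond, leaving a plain amino group. C7-C1 rises to a double bond, with the hydroxyl group on one end and the amino group on the other.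

At the saddle point C7, H7 and C1 make up a three-membered ring of reacting atoms. N5 stands outside that ring, and the changing bond N5-C1 lies outside it too.

The saddle point and the minima on either side were optimised at B3LYP-D3(BJ)/def2-SVP; the remaining levels are single points on those structures. What do I want to keep from this? How high is the barrier at the level of the optimisation? What does each of the remaining levels make of it? How much of it belongs to the dispersion term? What do the reaction energies look like?

Convention for these notes: what follows is electronic energy at B3LYP-D3(BJ)/def2-SVP in the gas phase wherever nothing else is named, with each barrier counted from the minimum at the reactant end of the path.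

Barriers: with the saddle point and the minima on both sides kept as optimised at B3LYP-D3(BJ)/def2-SVP, the barrier in electronic energy above the minimum at the reactant end of the path in the gas phase comes to 23.7 kcal/mol at B3LYP-D3(BJ)/def2-SVP, 23.5 kcal/mol at B3LYP/def2-SVP, 25.0 kcal/mol at M06-2X/def2-TZVP and 25.3 kcal/mol at ωB97M-V/def2-TZVP.

Reaction energies next, in the same order of levels. The level of the optimisation yields a -31.1 kcal/mol reaction energy in electronic energy between the minima at the two ends of the path at B3LYP-D3(BJ)/def2-SVP in the gas phase. Leaving the dispersion term out yields a -31.1 kcal/mol reaction energy in electronic energy between the minima at the two ends of the path at B3LYP/def2-SVP//B3LYP-D3(BJ)/def2-SVP in the gas phase. The third entry is a -30.2 kcal/mol reaction energy in electronic energy between the minima at the two ends of the path at M06-2X/def2-TZVP//B3LYP-D3(BJ)/def2-SVP in the gas phase. The fourth entry is a -28.5 kcal/mol reaction energy in electronic energy between the minima at the two ends of the path at ωB97M-V/def2-TZVP//B3LYP-D3(BJ)/def2-SVP in the gas phase.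

Now the shifts against the level of the optimisation. For the dispersion term, at B3LYP-D3(BJ)/def2-SVP, in electronic energy, the D3(BJ) dispersion term moves the barrier, counted from the minimum at the reactant end of the path, by 0.1 kcal/mol, which counts as about the same. Next, going from B3LYP-D3(BJ)/def2-SVP to M06-2X/def2-TZVP//B3LYP-D3(BJ)/def2-SVP, in electronic energy in the gas phase, raises the barrier, counted from the minimum at the reactant end of the path, by 1.3 kcal/mol. Finally, going from B3LYP-D3(BJ)/def2-SVP to ωB97M-V/def2-TZVP//B3LYP-D3(BJ)/def2-SVP, in electronic energy in the gas phase, raises the barrier, counted from the minimum at the reactant end of the path, by 1.6 kcal/mol.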